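Which groups sit at the reacting atoms of `CC(=O)[N-:3][N+:2](C)=[CH2:7].O=[N+]([O-])[CH:5]=[CH2:9]>>CC(=O)[N:3]1[N:2](C)[CH2:7][CH2:9][C@H:5]1[N+](=O)[O-]`? An acetyl group sits on N3, which bears a formal negative charge, and a methyl group sits on N2, which bears a formal positive charge. C7 is a methylene end, double-bonded to N2. In the other molecule C5 carries the nitro group and C9 is a methylene end, and a double bond joins the two.

As drawn, from left to right, this step is a 1,3-dipolar cycloaddition of an azomethine imine to an alkene.

What stands on each side? The left side has two separate molecules: the azomethine imine, an open chain with N2 in its middle, and nitroethene. The right side has one molecule. That molecule contains a five-membered ring of two nitrogens and three carbons.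

Which bonds are new? C7-C9 forms, joining the two methylene ends, and N3-C5 forms, joining the acetylated nitrogen to the carbon with the nitro group.

Which bonds are gone? No pair of atoms comes apart in this step. C7-N2 drops to a single bond and C9-C5 drops to a single bond.

What has changed at the charged and the substituted atoms? The formal charges on N3 and N2 are gone on the product side. C5 is a stereocentre there, drawn with one definite configuration.

A reaction energy here is the product side's energy less the reactant side's, taken between the separate, relaxed molecules of the two sides; energies, geometries and harmonic frequencies alike come from B3LYP-D3(BJ)/def2-SVP, gas phase; throughout this class two molecules become one; each species counts as an ideal gas at 1 atm, 298.15 K. The electronic reaction energy of this step, -50.7 kcal/mol, becomes -31.8 kcal/mol in free energy: the correction amounts to +18.9 kcal/mol. +15.3 kcal/mol is the entropy term by itself: two freely moving molecules have become one, which trades translation and rotation for vibration; the rest of the correction, +3.6 kcal/mol, is zero-point energy and thermal enthalpy. Over 22,021 computed steps of every class in which two molecules become one (up to 28 non-hydrogen atoms), the middle one of the corrections is +18.1 kcal/mol; four in five stay between +16.1 kcal/mol and +19.7 kcal/mol; for a similar step of a class not counted here: add 18.1 kcal/mol to its electronic reaction energy; margin 2.0 kcal/mol. The margin is too narrow for some kinds of joining, though, whose correction is only about 15 kcal/mol. Narrowed to this class (238 counted steps) the median correction is +18.7 kcal/mol and four in five fall between +17.7 kcal/mol and +19.7 kcal/mol; the step told here stands inside that range. The reaction energy in free energy of a further step of this class is estimated by its electronic reaction energy plus 18.7 kcal/mol, the margin being 1.0 kcal/mol, that range's farthest reach from its median; the margins told here describe the correction's spread, not the reaction energy's accuracy. For this step the coarser estimate is -32.6 kcal/mol, the computed value -31.8 kcal/mol: 0.8 kcal/mol away, inside the coarser rule's margin of 2.0 kcal/mol. By the class's rule the estimate is -50.7 kcal/mol plus 18.7 kcal/mol, or -32.0 kcal/mol: a gap of 0.2 kcal/mol to the computed -31.8 kcal/mol, inside that rule's margin of 1.0 kcal/mol; the nearer estimate is the class's.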